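We have two bonds to account for in `CN(C)c1ccc([C@H:7]([CH:8]=[CH2:5])[O:4][C:9]#[N:3])cc1>>CN(C)c1ccc(/[CH:7]=[CH:8]/[CH2:5][N:3]=[C:9]=[O:4])cc1`: N3-C5 has to form and O4-C7 has to break. Let us read the left side slowly. C7 carries a hydrogen, the aryl ring with its dimethylamino group, the vinyl group made of C8 and C5, and O4. O4 is bonded to C9, and C9 is triple-bonded to N3. Now the right side. C5 is a methylene end bonded to N3, and N3, C9 and O4 stand in a chain with two double bonds. The bonds we began with are joined by others that change as drawn: C7-C8 rises to a double bond, C8-C5 drops to a single bond, and C9-O4 rises to a double bond. N3-C9 is triple on the left and double on the right. At the saddle point the reacting atoms form a ring of six atoms.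

The step drawn here, read from left to right, is a [3,3]-sigmatropic rearrangement of an allylic cyanate or thiocyanate to an isocyanate or isothiocyanate.

We take our geometries from B3LYP-D3(BJ)/def2-SVP in the gas phase: the saddle point and the minima on both sides were optimised there, and every other level we write up is a single point on those geometries. Two questions stay open on the board. What does each change of level do to the barrier? And how high is that barrier at each level?

Before we write any energy, one convention for the whole board: unless the sentence names something else, read every energy as electronic energy at B3LYP-D3(BJ)/def2-SVP in the gas phase and every barrier as measured from the reactant at its lowest located minimum. We begin with the shifts, and we take the basis set as our opening change: in electronic energy in the gas phase, the change from B3LYP-D3(BJ)/def2-SVP to B3LYP-D3(BJ)/def2-TZVP//B3LYP-D3(BJ)/def2-SVP lowers the barrier, counted from the reactant at its lowest located minimum, by 2.3 kcal/mol. Now we turn to the third level on the board: in electronic energy in the gas phase, the change from B3LYP-D3(BJ)/def2-SVP to ωB97X-D/def2-TZVP//B3LYP-D3(BJ)/def2-SVP raises the barrier, counted from the reactant at its lowest located minimum, by 4.5 kcal/mol.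

Next come the barriers themselves, with the geometry's own level at the head and the others in the same order. Keeping the structures of the saddle point and of the minima on both sides as B3LYP-D3(BJ)/def2-SVP gave them, the barrier in electronic energy above the reactant at its lowest located minimum in the gas phase is 6.2 kcal/mol at B3LYP-D3(BJ)/def2-SVP, 3.9 kcal/mol at B3LYP-D3(BJ)/def2-TZVP and 10.7 kcal/mol at ωB97X-D/def2-TZVP.

The reaction energies get their own corner of the board, in that order again. At the geometry's own level, the step carries a -34.3 kcal/mol reaction energy in electronic energy between the reactant and the product, each at its lowest located minimum at B3LYP-D3(BJ)/def2-SVP in the gas phase. With the basis set changed, the calculation has a -31.6 kcal/mol reaction energy in electronic energy between the reactant and the product, each at its lowest located minimum at B3LYP-D3(BJ)/def2-TZVP//B3LYP-D3(BJ)/def2-SVP in the gas phase. The third level gives the step a -31.7 kcal/mol reaction energy in electronic energy between the reactant and the product, each at its lowest located minimum at ωB97X-D/def2-TZVP//B3LYP-D3(BJ)/def2-SVP in the gas phase.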